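What changes in `CC(C)(O[CH2:8])[C@@H]1CC=C(/C=N/O)CC1.COC(=O)[CH:5]=[CH2:7]>>COC(=O)[CH:5][CH2:7][CH2:8]OC(C)(C)[C@@H]1CC=C(/C=N/O)CC1`, and how high is the barrier?

Begin with the reacting atoms as drawn. In the substrate, C8 is a methylene end bonded to an ether oxygen. That oxygen sits on a carbon with two methyl groups and the six-membered ring, and the ring carries the oxime group. In the methyl acrylate, C7 is the unsubstituted end of the alkene, and C5 bears the ester group. In the product, C8-C7 is a new bond and C7-C5 drops to a single bond. The unpaired electron, drawn on C8 in the reactant, stands on C5 in the product, next to the ester group.

This is an addition of a carbon radical to an alkene that bears an acceptor group.

The forecaster reasoned that the oxygen lone pair would make C8 a nucleophilic radical. It judged that polar and orbital effects should both favour attack at C7. The forecaster expected a strongly exothermic step, with a sigma bond taking the place of a pi bond. It reasoned that the transition state should be early, with C8-C7 long. The forecaster thought the partners would attract each other when bound and lose much of that attraction on lining up for attack. It reasoned that this loss should add to the barrier.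

So how long are the two bonds at the transition state? The optimised structure has C8-C7 measuring 2.33 Å at the transition state and C7-C5 measuring 1.35 Å at the transition state. The forecast of 2.31 Å for C8-C7 was 0.02 Å too short. For the two sides of the reaction, the calculation has C7-C5 measuring 1.32 Å at the reactant end of the path, with C8-C7 measuring 1.54 Å at the product end of the path and C7-C5 measuring 1.48 Å at the product end of the path.

Now the energy: the scale is gas-phase electronic energy, and a barrier counts from the complex of the two partners, where nothing else is named. The neural network potential OrbMol v2 gave energies and geometries alike. This addition has a barrier that comes to 3.5 kcal/mol. The blind forecast of 6.5 kcal/mol for the barrier was 3.0 kcal/mol too high. Only one starting conformer was followed.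

And where does the step come out? The calculation gives a -25.3 kcal/mol reaction energy between the minima at the two ends of the path. The potential was trained to reproduce ωB97M-V/def2-TZVPD results.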